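The question is what happens along the step `C[N+:5](=[CH2:6])[N-:3]C(=O)c1ccccc1.FC(F)(F)[C:9]#[CH:2]>>C[N:5]1[CH2:6][CH:2]=[C:9](C(F)(F)F)[N:3]1C(=O)c1ccccc1` and how high its barrier is.

On the left, N5 carries a methyl group, a double bond to the methylene carbon C6 and a single bond to N3. N3 has the formal negative charge and bears the benzoyl group. In the second molecule C2 and C9 share a triple bond, with one hydrogen on C2 and the trifluoromethyl group on C9. The step drawn here, read from left to right, is a 1,3-dipolar cycloaddition of an azomethine imine to an alkyne. Partner A is `[CH2:6]=[N+:5](C)[N-:3]C(=O)c1ccccc1`, which bears N3, N5 and C6, and partner B is `[CH:2]#[C:9]C(F)(F)F`, which bears C2 and C9.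

Two bonds form, C6-C2 and N3-C9. C6-N5 drops to a single bond, and C2-C9 becomes a double bond. The drawn product `CN1CC=C(C(F)(F)F)N1C(=O)c1ccccc1` holds a five-membered ring.

The forecaster, reasoning that the benzoyl group would withdraw density from N3, mistook C6 for the nucleophilic end of partner A, which in an azomethine imine is the terminal nitrogen, here N3. It expected the trifluoromethyl group to make C2 the electrophilic site of partner B. On that reasoning, C6 attacking C2 should be the main interaction, and C6-C2 should be further along than N3-C9 at the transition state. The forecaster reasoned that C6-C2 would also be the shorter of the two forming bonds. It thought the trifluoromethyl group and the supposed polarity match would lower the barrier, and it thought delocalization into the benzoyl carbonyl would cost a little energy.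

The transition state comes next. The optimised structure has lengths of 2.19 Å for C6-C2 and 2.45 Å for N3-C9 at the transition state. The forecast of 2.20 Å for C6-C2 was 0.01 Å too long, which counts as a hit. The forecast of 2.50 Å for N3-C9 was 0.05 Å too long, which counts as a hit. The finished ring has C6-C2 at 1.50 Å at the product end of the path and N3-C9 at 1.43 Å.

How far has each bond come at the saddle point? Bond orders are Wiberg bond orders in the IAO basis and charges are IAO charges, at B3LYP-D3(BJ)/def2-SVP. C6-C2 has covered 32% of the way to its product bond order at the transition state, and N3-C9 has covered 18% of the way to its product bond order. Alongside these stand a C6-N5 bond order of 1.40 and a C2-C9 bond order of 2.55. Along the path C6-C2 changes before N3-C9. The blind forecast that C6-C2 would be further along than N3-C9 at the transition state has the numbers leaning its way: they put C6-C2 ahead, though not by enough on every measure for a firm call. Along the path the bonds change in one stage, and the transition state is early.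

How high is the barrier? The level is ωB97M-V/def2-TZVP//B3LYP-D3(BJ)/def2-SVP in the gas phase and the energies are given in electronic energy, unless something else is named; a barrier is counted from the separated molecules. The calculation gives a barrier of 8.3 kcal/mol in electronic energy above the separated molecules at ωB97M-V/def2-TZVP//B3LYP-D3(BJ)/def2-SVP in the gas phase. The blind forecast of 12.0 kcal/mol for the barrier in electronic energy above the separated molecules at ωB97M-V/def2-TZVP//B3LYP-D3(BJ)/def2-SVP in the gas phase was 3.7 kcal/mol too high.

Which partner gives electrons at the saddle point? Partner A has given up 0.11 e of charge at the transition state, and partner B has taken up 0.11 e of charge at the transition state. Among the frontier orbitals, the gap from the HOMO of partner B to the LUMO of partner A at B3LYP-D3(BJ)/def2-SVP, 7.1 eV, is larger than the gap from the HOMO of partner A to the LUMO of partner B at B3LYP-D3(BJ)/def2-SVP, 5.9 eV.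

What does it cost to bend each partner into shape? The electronic distortion energy of partner A at B3LYP-D3(BJ)/def2-SVP in the gas phase, 10.4 kcal/mol, and that of partner B, 10.6 kcal/mol, are about the same. The 10.4 kcal/mol of electronic energy to distort partner A, the 10.6 kcal/mol of electronic energy to distort partner B and the electronic interaction energy of -17.7 kcal/mol between them add up to the barrier of 3.3 kcal/mol in electronic energy above the separated molecules at B3LYP-D3(BJ)/def2-SVP in the gas phase.

The step ends with a -61.1 kcal/mol reaction energy in electronic energy between the separate, relaxed molecules of the two sides at ωB97M-V/def2-TZVP//B3LYP-D3(BJ)/def2-SVP in the gas phase.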